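`N#C[C:3]1=[CH:6][CH:9]=[CH:7]C1.N#C[C:1]#[C:5]C#N>>N#C[C@@:3]12C[C@@H:7]([CH:9]=[CH:6]1)[C:5](C#N)=[C:1]2C#N`

`C[C:3]1=[CH:6][CH:9]=[CH:7]C1.N#C[C:1]#[C:5]C#N>>C[C@@:3]12C[C@@H:7]([CH:9]=[CH:6]1)[C:5](C#N)=[C:1]2C#N`

Taken from left to right as drawn, each of the two reactions is a Diels-Alder reaction with an alkyne as the dienophile.

One group is swapped between the two reactions: C3 carries a cyano group in the cyano member and a methyl group in the methyl member. On the left-hand side of each reaction stand two molecules. One is a five-membered carbon ring with double bonds C3-C6 and C9-C7 and a methylene carbon joining C7 to C3. The other is the alkyne, a C1-C5 triple bond with a cyano group on each of its two carbons. On the right-hand side stands one bicyclic molecule. It has two bonds that the left-hand side lacks, C3-C1 and C7-C5, and no bond breaks. These two close a six-membered ring through C3, C1, C5, C7, C9 and C6, with the methylene carbon bridging C3 and C7. C3-C6 drops to a single bond, and so does C9-C7. C6-C9 rises to a double bond. C1-C5 is a double bond on the right-hand side. The changed group stands directly on C3 on both sides, an atom whose bonds change: on the left-hand side C3 is a ring carbon of the C3-C6 double bond, on the right-hand side a bridgehead bound to C1, C6, the methylene carbon and the group.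

Which member has the lower, that is the more negative, reaction energy is said only for differences above 1.0 kcal/mol; the same structures, those optimised in the gas phase, are used in both media; the reaction energies compared are electronic ones, from the single level B3LYP-D3(BJ)/def2-SVP; for both members the reaction energy is taken between the separate, relaxed molecules of the two sides, right-hand side less left-hand side.

In the gas phase the cyano member shows a reaction energy of -30.2 kcal/mol, the methyl member one of -40.1 kcal/mol; the methyl member's reaction energy is the lower of the two, by 9.9 kcal/mol.

The reaction energies in a conductor-like polarizable continuum model of acetonitrile are -32.4 kcal/mol (the cyano member) and -42.8 kcal/mol (the methyl member); the difference comes to 10.4 kcal/mol, and the lower value belongs to the methyl member.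

On paper, the methyl member's reaction forwards and the cyano member's backwards add up to an exchange, whose energy is the methyl member's reaction energy less the cyano member's.

From the gas phase to the conductor-like model of acetonitrile, -2.2 kcal/mol is the shift of the cyano member's reaction energy and -2.7 kcal/mol that of the methyl member's; the difference between the two changes by 0.5 kcal/mol, from -9.9 kcal/mol to -10.4 kcal/mol.

Within the class (112 counted pairs from 157 reactions), a reaction energy shifts by 1.0 kcal/mol in the median, a difference by 0.4 kcal/mol (sizes only); eight in ten differences change by 0.9 kcal/mol at most; a lower member is named in the gas phase in 92 pairs; in the conductor-like model of acetonitrile that member stays lower in 84, gives way in none, and the call is too close in 8; this pair is one of the pairs counted for the class.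

If a pair is a new one of this class, no correction is applied: the difference in the gas phase is taken over in the conductor-like model of acetonitrile, and eight times out of ten that misses by 0.9 kcal/mol or less; the lower member stays the lower in 84 of 92 pairs that can be ranked; one reaction energy alone shifts by 1.0 kcal/mol in the median, at least double the 0.4 kcal/mol of a difference; the 0.9 kcal/mol reflects how the differences scatter, not how accurate the continuum model is.

In this pair the difference changes by 0.5 kcal/mol, within the rule's 0.9 kcal/mol; the methyl member stays the lower member, in the gas phase and in the conductor-like model of acetonitrile.

How often such an estimate holds was counted on some computed cases of the class; for further cases it may hold less often.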